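I am looking at `C1COC(/[CH:9]=[CH:4]/[CH:3]=[CH:8]\[CH:2]=[CH2:6])O1>>C1COC([C@H:9]2[CH2:6][CH:2]=[CH:8][CH:3]=[CH:4]2)O1`: which bonds have to be made and broken to get from the left side to the right?

The step drawn here, read from left to right, is a 6 pi electrocyclic ring closure.

One new bond has to be made, C6-C9, joining the two ends of the carbon chain. Nothing is broken outright. C6-C2, C8-C3 and C4-C9 each drop to a single bond. C2-C8 rises to a double bond, and C3-C4 rises to a double bond. No atom leaves the molecule, and both sides have one formula.

Now read the left side atom by atom. The chain is six carbons long, in the order C9, C4, C3, C8, C2, C6. It is a triene: double between C9 and C4, between C3 and C8, and between C2 and C6, with single bonds between C4 and C3 and between C8 and C2. The middle double bond is drawn cis, with C4 and C2 on the same side of it. The double bond between C9 and C4 is drawn trans.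

C6 is a methylene end, carrying two hydrogens. C2, C8, C3 and C4 each carry one hydrogen. C9 carries one hydrogen and the dioxolane ring, attached through the ring carbon that stands between the two oxygens. That ring has five members, two oxygens and three carbons, and it stands outside the list of changing bonds.

What is new on the right is a six-membered carbon ring, closed by C6-C9, and it holds two double bonds. C6 is now a ring methylene. C9 now bears four single bonds, to C6, to C4, to its hydrogen and to the dioxolane ring, and it is drawn as a stereocentre.

In this class one molecule passes through the saddle point; level, geometries and harmonic frequencies: B3LYP-D3(BJ)/def2-SVP; an ideal gas, 298.15 K, 1 atm; barriers count from the reactant at its lowest located minimum. From electronic to Gibbs free energy a barrier adds three changes: zero-point energy, thermal enthalpy, and entropy times minus the temperature. 27.5 kcal/mol in electronic energy, 28.3 kcal/mol in free energy: a correction of +0.8 kcal/mol. By itself the entropy term is +1.8 kcal/mol: on one molecule's way to the saddle point, translation and nearly all rotation stay as they were. Four in five of 173 counted reactions of the class show a correction from 0.0 kcal/mol to +1.3 kcal/mol, median +0.8 kcal/mol; here it lies inside that range. Adding 0.8 kcal/mol to the electronic barrier of each of these reactions gave the one in free energy to within 0.8 kcal/mol in at least four cases in five: the margin to keep. Here: 28.3 kcal/mol by the sum, 28.3 kcal/mol by the calculation: 0.0 kcal/mol apart, inside the margin.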